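`C[Si:4](C)(C)[N:9](c1cccnc1)[CH:5]=[O:2]`

Si4-O2 has to be made and Si4-N9 has to be broken in the step drawn as `C[Si:4](C)(C)[N:9](c1cccnc1)[CH:5]=[O:2]>>C[Si:4](C)(C)[O:2]/[CH:5]=[N:9]/c1cccnc1`. The reactant is `C[Si:4](C)(C)[N:9](c1cccnc1)[CH:5]=[O:2]` and the product is `C[Si:4](C)(C)[O:2]/[CH:5]=[N:9]/c1cccnc1`. As drawn, from left to right, this step is a 1,3-shift of a silyl group from nitrogen to oxygen.

The reactant is a formamide. Its nitrogen, N9, has three neighbours and no hydrogen: the formyl carbon C5, the silicon Si4 of a trimethylsilyl group, and one carbon of a pyridine ring. C5 carries one hydrogen and is joined to O2 by a double bond as drawn, and O2 has C5 as its one neighbour. Si4 carries three methyl groups. The pyridine ring has six atoms, five carbons and one nitrogen. One ring carbon stands between the ring nitrogen and the ring carbon bonded to the amide nitrogen.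

The product is a silyl formimidate, an isomer of the reactant, and neither species carries a formal charge. In it O2 has two neighbours, Si4 and C5, while N9 has two neighbours, C5 and the ring carbon. One bond forms and one breaks, and both of them are bonds to Si4. Two further bonds, both to C5, change their order as drawn. N9-C5 rises to a double bond. C5-O2 drops to a single bond. Neither of these two is broken, so the chain of O2, C5 and N9 stays connected from left to right.

O2 and N9 share the neighbour C5 on both sides of the arrow, and the silicon passes between these two atoms. Si4 has four neighbours in each structure: its three methyl carbons and one further atom, N9 on the left and O2 on the right. C5 has three neighbours in each structure, its hydrogen among them. The three methyl groups stay on the silicon, and the pyridine ring stays on the amide nitrogen. The ring is drawn alike on both sides, and its ring nitrogen takes up no new group.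

Energies are electronic, at B3LYP-D3(BJ)/def2-SVP in the gas phase, counted from the minimum at the reactant end of the path; how far a bond has come means the share made of its change in Wiberg bond order between the path's two ends. The step has a barrier of 19.9 kcal/mol and a reaction energy of +1.7 kcal/mol. At the saddle point Si4-O2 measures 2.04 Å (bond order 0.37) and Si4-N9 measures 2.09 Å (bond order 0.43). On the mean the two forming and breaking bonds have come 48% of their way at the saddle point; the 120 steps of its class computed alike show a median of 51%, eight of ten between 48% and 55%: this step lies at the lower edge of that span, within a point of its end. Halved at the median of their reaction energies, +4.6 kcal/mol, these steps show a median of 49% at the saddle points of the less uphill half and of 52% in the other half: 3 points apart, the less uphill half the less far along, but step by step the tie is weak (a correlation of +0.49 between reaction energy and progress; under +0.50): in this class the two halves do not part clearly; this step is of the less uphill half. Its class beside two others computed alike, in the order of their median reaction energies; each gives that median and the median of how far the bonds have come at the saddle points: 33 steps of the kind a 1,3-dipolar cycloaddition of a nitrile ylide to a nitrile: -57.3 kcal/mol, 23%; 337 steps of the kind a retro-Diels-Alder loss of dinitrogen from a 3,6-dihydropyridazine to a diene: -31.5 kcal/mol, 39%; this step's own class, 120 steps: +4.6 kcal/mol, 51%. On a next step of this step's class allow for 4 points to either side of the class's median: eight of ten or more of its steps lie within that.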